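You asked how this step builds its ring: `N#CC[C:6]#[N+:4][S-:9].C/[CH:3]=[N:7]/C>>C[C@@H:3]1[C:6](CC#N)=[N:4][S:9][N:7]1C`.

Start at the reactant end, with the two molecules as drawn. In `N#CC[C:6]#[N+:4][S-:9]` a chain of three atoms is the part to watch: C6 is triple-bonded to N4, and N4 is singly bonded to S9. N4 bears a formal positive charge and S9 a formal negative charge. C6 also holds a methylene carbon, and that carbon bears a cyano group. In `C/[CH:3]=[N:7]/C` C3 is double-bonded to N7. C3 carries a hydrogen and a methyl group, and N7 carries a methyl group of its own.

Now read the right-hand side. The molecule `C[C@@H:3]1[C:6](CC#N)=[N:4][S:9][N:7]1C` holds a five-membered ring. Two bonds form: C6-C3 and S9-N7. Walk round the ring by its labels: C3 is bonded to C6, C6 to N4, N4 to S9, S9 to N7, and N7 back to C3. C6-N4 is drawn triple on the left and double on the right. C3-N7 is drawn double on the left and single on the right. The formal charges on N4 and S9 are gone from the drawing, and the cyano group stands on the same methylene carbon on both sides.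

As drawn, from left to right, this step is a 1,3-dipolar cycloaddition of a nitrile sulfide to an imine. This way round is computed here as a rival to the other one; whether partners of these two kinds take it in an experiment is not said here.

For the energies in this answer, energies are given in electronic energy at B3LYP-D3(BJ)/def2-SVP in the gas phase, unless something else is named, and a barrier is counted from the complex of the two partners. For the bonds, by bond order is meant the Wiberg bond order in the IAO basis, by charge the IAO charge. The path has a single stage.

Where does the transition state lie? The transition state comes at 37% of the stretch of the path in which the bonds change. The atoms to look at there are C6, C3, S9 and N7: at 37% of the stretch of the path in which the bonds change the electronic energy at B3LYP-D3(BJ)/def2-SVP in the gas phase is 20.7 kcal/mol above the complex of the two partners, with C6-C3 at 2.15 Å (bond order 0.33), S9-N7 at 2.59 Å (0.27).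

How high is the barrier? The climb comes to a 20.7 kcal/mol barrier in electronic energy above the complex of the two partners at B3LYP-D3(BJ)/def2-SVP in the gas phase. Beside it stands a 22.9 kcal/mol barrier in electronic energy above the complex of the two partners at ωB97M-V/def2-TZVP//B3LYP-D3(BJ)/def2-SVP in the gas phase.

How far have the two forming bonds come at the transition state, taken on average? The two forming bonds have made 31% of their change in bond order at the transition state, on average: by that measure (under 40% early, over 60% late) it is early; where it lies on the way, in per cent of the stretch, is another measure.

Next, look again at C6-C3 and S9-N7: at 100% of the stretch of the path in which the bonds change the electronic energy at B3LYP-D3(BJ)/def2-SVP in the gas phase is 14.7 kcal/mol below the complex of the two partners, with C6-C3 at 1.54 Å (bond order 0.95), S9-N7 at 1.99 Å (0.86).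

The point at 100% of that stretch is not the path's end: its energy stands 7.6 kcal/mol above the minimum at the product end of the path. The calculation gives a reaction energy of -22.3 kcal/mol in electronic energy between the minima at the two ends of the path at B3LYP-D3(BJ)/def2-SVP in the gas phase. B3LYP-D3(BJ)/def2-SVP puts this step's reaction energy too high: on the same geometries ωB97M-V/def2-TZVP gives -35.1 kcal/mol.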